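`Cl/[CH:6]=[CH:1]/[CH:8]=[CH2:5].O=C/[CH:3]=[CH:2]/Cl`

Two carbon-carbon bonds have to be made, C5-C2 and C6-C3; both are new bonds between the diene `Cl/[CH:6]=[CH:1]/[CH:8]=[CH2:5]` and the chloro-substituted enal `O=C/[CH:3]=[CH:2]/Cl`. Within the diene, C5-C8 drops to a single bond, C1-C6 drops to a single bond, and C8-C1 rises to a double bond. In the enal, C2-C3 drops to a single bond. C6 and C2 each carry a chlorine, and C3 carries the aldehyde group, so the product `O=C[C@@H:3]1[C@H:6](Cl)[CH:1]=[CH:8][CH2:5][C@H:2]1Cl` is a cyclohexene with three neighbouring substituted carbons. At the saddle point the reacting atoms form a ring of six atoms; the diene is s-cis and the approach is endo.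

The saddle point and the minima on both sides were optimised at one level, and every other level is a single point on those structures. As a convention for what comes next, the level is B3LYP-D3(BJ)/def2-SVP in the gas phase and the energies are given in electronic energy, unless something else is named; a barrier is counted from the separated molecules. What does going from the optimisation's own level to each of the other levels do to the barrier of this step? How high is the barrier at each of them?

The shifts come before the barriers, one level after another. For the hybrid with the triple-zeta basis, in electronic energy in the gas phase, the change from B3LYP-D3(BJ)/def2-SVP to PBE0-D3(BJ)/def2-TZVP//B3LYP-D3(BJ)/def2-SVP raises the barrier, counted from the separated molecules, by 2.4 kcal/mol. Next come the three levels that share the range-separated functional. With the basis set of the optimisation, in electronic energy in the gas phase, the change from B3LYP-D3(BJ)/def2-SVP to ωB97X-D/def2-SVP//B3LYP-D3(BJ)/def2-SVP raises the barrier, counted from the separated molecules, by 4.6 kcal/mol. With the basis that has diffuse functions, in electronic energy in the gas phase, the change from B3LYP-D3(BJ)/def2-SVP to ωB97X-D/6-311+G(d,p)//B3LYP-D3(BJ)/def2-SVP raises the barrier, counted from the separated molecules, by 6.8 kcal/mol. For the remaining level, in electronic energy in the gas phase, the change from B3LYP-D3(BJ)/def2-SVP to ωB97X-D/def2-TZVP//B3LYP-D3(BJ)/def2-SVP raises the barrier, counted from the separated molecules, by 9.4 kcal/mol.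

Now the barriers themselves, in the same order. The optimisation's own level yields a barrier of 9.8 kcal/mol in electronic energy above the separated molecules at B3LYP-D3(BJ)/def2-SVP in the gas phase. The single point that comes next has a barrier of 12.3 kcal/mol in electronic energy above the separated molecules at PBE0-D3(BJ)/def2-TZVP//B3LYP-D3(BJ)/def2-SVP in the gas phase. Then the calculation finds a barrier of 14.4 kcal/mol in electronic energy above the separated molecules at ωB97X-D/def2-SVP//B3LYP-D3(BJ)/def2-SVP in the gas phase. After it stands a barrier of 16.6 kcal/mol in electronic energy above the separated molecules at ωB97X-D/6-311+G(d,p)//B3LYP-D3(BJ)/def2-SVP in the gas phase. The series closes with a barrier of 19.3 kcal/mol in electronic energy above the separated molecules at ωB97X-D/def2-TZVP//B3LYP-D3(BJ)/def2-SVP in the gas phase.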